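I start from what is drawn: `C[Si:4]Sc1ccccc1.C[SiH3:5]>>C[Si@@H:4](Sc1ccccc1)[SiH2:5]C`. Si4 carries a methyl group and a sulfur atom, and that sulfur leads on to a phenyl ring. Si4 bears no hydrogen on the left. Si5 carries a methyl group and three hydrogens, and H5 is one of those three. On the right, Si4 holds Si5 and the former H5 as well as its methyl group and its sulfur. So the Si4-Si5 bond forms, the Si4-H5 bond forms, and the Si5-H5 bond breaks. As drawn, from left to right, this step is an insertion of a silylene into the Si-H bond of a hydrosilane. The silylene in this step bears a hetero atom on its silicon.

Two things are open for me. How high is the saddle point between these two sides? And how far does that number differ from one level to another? I fix my ground now. The saddle point and the minima on both sides were optimised at B3LYP-D3(BJ)/def2-SVP, and every other level I take up is a single point on those geometries. Barriers are counted from the separated molecules; unless something else is named they are given in electronic energy, in the gas phase, at B3LYP-D3(BJ)/def2-SVP.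

I begin with the level of the geometry. The calculation gives a barrier of 7.8 kcal/mol in electronic energy above the separated molecules at B3LYP-D3(BJ)/def2-SVP in the gas phase. Beside it I note a -40.8 kcal/mol reaction energy in electronic energy between the separate, relaxed molecules of the two sides at B3LYP-D3(BJ)/def2-SVP in the gas phase.

Now I keep the functional and swap the basis set. On those geometries the calculation yields a barrier of 9.0 kcal/mol in electronic energy above the separated molecules at B3LYP-D3(BJ)/6-31G(d)//B3LYP-D3(BJ)/def2-SVP in the gas phase. Set against B3LYP-D3(BJ)/def2-SVP, B3LYP-D3(BJ)/6-31G(d)//B3LYP-D3(BJ)/def2-SVP raises the barrier, counted from the separated molecules, by 1.2 kcal/mol, both in electronic energy in the gas phase. For the whole step I write down a -41.4 kcal/mol reaction energy in electronic energy between the separate, relaxed molecules of the two sides at B3LYP-D3(BJ)/6-31G(d)//B3LYP-D3(BJ)/def2-SVP in the gas phase.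

I swap the basis set once more. Here I get a barrier of 7.3 kcal/mol in electronic energy above the separated molecules at B3LYP-D3(BJ)/def2-TZVP//B3LYP-D3(BJ)/def2-SVP in the gas phase. Set against B3LYP-D3(BJ)/def2-SVP, B3LYP-D3(BJ)/def2-TZVP//B3LYP-D3(BJ)/def2-SVP moves the barrier, counted from the separated molecules, by 0.5 kcal/mol, which counts as about the same, both in electronic energy in the gas phase. The step itself comes with a -40.0 kcal/mol reaction energy in electronic energy between the separate, relaxed molecules of the two sides at B3LYP-D3(BJ)/def2-TZVP//B3LYP-D3(BJ)/def2-SVP in the gas phase.

Next I change the functional and return to the basis set of the geometry's own level. On the same geometries I now have a barrier of 6.7 kcal/mol in electronic energy above the separated molecules at ωB97X-D/def2-SVP//B3LYP-D3(BJ)/def2-SVP in the gas phase. Set against B3LYP-D3(BJ)/def2-SVP, ωB97X-D/def2-SVP//B3LYP-D3(BJ)/def2-SVP lowers the barrier, counted from the separated molecules, by 1.1 kcal/mol, both in electronic energy in the gas phase. The two sides stand apart by a -43.8 kcal/mol reaction energy in electronic energy between the separate, relaxed molecules of the two sides at ωB97X-D/def2-SVP//B3LYP-D3(BJ)/def2-SVP in the gas phase.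

Then the basis set changes under this second functional. I read a barrier of 7.4 kcal/mol in electronic energy above the separated molecules at ωB97X-D/6-311+G(d,p)//B3LYP-D3(BJ)/def2-SVP in the gas phase. Set against B3LYP-D3(BJ)/def2-SVP, ωB97X-D/6-311+G(d,p)//B3LYP-D3(BJ)/def2-SVP moves the barrier, counted from the separated molecules, by 0.4 kcal/mol, which counts as about the same, both in electronic energy in the gas phase. For the step I have a -43.4 kcal/mol reaction energy in electronic energy between the separate, relaxed molecules of the two sides at ωB97X-D/6-311+G(d,p)//B3LYP-D3(BJ)/def2-SVP in the gas phase.

The third functional comes last, again on the basis set of the geometry's own level. What does it give for the saddle point? Set against B3LYP-D3(BJ)/def2-SVP, PBE0-D3(BJ)/def2-SVP//B3LYP-D3(BJ)/def2-SVP lowers the barrier, counted from the separated molecules, by 6.1 kcal/mol, both in electronic energy in the gas phase. The step carries a -45.6 kcal/mol reaction energy in electronic energy between the separate, relaxed molecules of the two sides at PBE0-D3(BJ)/def2-SVP//B3LYP-D3(BJ)/def2-SVP in the gas phase. On those geometries I find a barrier of 1.7 kcal/mol in electronic energy above the separated molecules at PBE0-D3(BJ)/def2-SVP//B3LYP-D3(BJ)/def2-SVP in the gas phase, and beside it stands a barrier of 8.4 kcal/mol in electronic energy above the complex of the two partners at PBE0-D3(BJ)/def2-SVP//B3LYP-D3(BJ)/def2-SVP in the gas phase. One caution: in a basis of this size each partner borrows the other's basis functions once the two are close, which lowers the complex and the transition state by a few kcal/mol against the separated molecules (basis-set superposition).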